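Put yourself in the forecaster's seat, with nothing but the drawn structures in front of you. The forecaster thought at once of a retro-ene fragmentation. Let us see what the drawing itself offers before we follow that thought.

The reactant is `C=[C:3]=[N:5][C:6](=C)[C:9](C)(C)[CH3:1]`. A tert-butyl group hangs on C6 through its quaternary carbon C9, and C1 is one of its methyl carbons, carrying H1. C6 is bonded to N5, and N5 is doubly bonded to C3, the central carbon of the cumulated unit. Which atoms take part? H1, C1, C9, C6, N5 and C3, and at the transition state they form a ring of six atoms. The products are `C[C:9](C)=[CH2:1]` and `C=[CH:3][N:5]=[C:6]=C`. Reading one side against the other, C3-H1 forms, C1-H1 breaks and C9-C6 breaks. C9-C1 rises to a double bond, N5-C6 rises to a double bond, and C3-N5 drops to a single bond. The cumulated unit has moved from one side of the nitrogen to the other.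

How did the forecaster get from there to numbers? The forecaster reasoned that the electrons of the carbon-nitrogen double bond could slide through nitrogen toward C6 while the tert-butyl carbon departs. It reasoned that the flow around the ring would then be continuous. On the cost, the forecaster argued that cleavage at a quaternary carbon should be eased by the stable alkene set free. The forecaster also argued that no heteroatom weakens the departing carbon-carbon bond directly, and that an unactivated methyl group would have to give up a hydrogen. The barrier was therefore expected in the range that the forecaster thought typical of thermal retro-ene processes.

And the geometry? The forecaster pictured a roughly synchronous saddle point. The bond from the methyl carbon to the hydrogen should be stretched beyond its normal length, and the hydrogen was expected to be still no closer to its new partner than to its old one. The carbon-carbon bond should be clearly elongated, with both changes expected near their midpoint. From that the forecaster concluded that the transition state would be central.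

Now to the calculation, and we take geometry before energy. Begin with the hydrogen. In the optimised structures you find C1-H1 at 1.10 Å at the reactant end of the path, and then C1-H1 at 1.47 Å at the transition state. On this distance, the forecast of 1.35 Å for C1-H1 came out 0.12 Å too short, which counts as a hit. On the receiving side the saddle point has C3-H1 at 1.23 Å. So the guess that the hydrogen would be no closer to its new partner than to its old one does not hold.

What about the carbon-carbon bond? It starts with C9-C6 at 1.53 Å at the reactant end of the path and reaches C9-C6 at 2.11 Å at the transition state. The forecast of 2.10 Å for C9-C6 came out 0.01 Å too short, which counts as a hit.

The saddle point carries a single imaginary frequency of 731i cm-1. Which stretch moves in that mode? Of the stretching of the three forming and breaking bonds in the imaginary mode, C1-H1 makes up 52%.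

How high is the climb? A word on conventions: what follows is electronic energy at B3LYP-D3(BJ)/def2-SVP in the gas phase wherever nothing else is named, with each barrier counted from the minimum at the reactant end of the path. The computed path shows a barrier of 58.7 kcal/mol in electronic energy above the minimum at the reactant end of the path at B3LYP-D3(BJ)/def2-SVP in the gas phase. Set against that number, the blind forecast of 38.0 kcal/mol for the barrier in electronic energy above the minimum at the reactant end of the path at B3LYP-D3(BJ)/def2-SVP in the gas phase came out 20.7 kcal/mol too low. Across the whole step the calculation gives a 21.4 kcal/mol reaction energy in electronic energy between the minima at the two ends of the path at B3LYP-D3(BJ)/def2-SVP in the gas phase.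

One question remains: where along the way does the saddle point sit? For this you need bond orders, and charges are IAO charges and bond orders are Wiberg bond orders in the IAO basis. C1-H1 has made 65% of its change in bond order at the transition state, and C3-H1 has made 63% of its change in bond order. For the bond to the quaternary carbon, C9-C6 has made 57% of its change in bond order. On average the three forming and breaking bonds stand at 61% of their change in bond order. As to the place of the saddle point, the blind forecast that the transition state would be central does not hold: the saddle point is late. On the same geometries the more reliable ωB97M-V/def2-TZVP gives this step a barrier of 68.5 kcal/mol.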